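`COCC(=O)[N:3]=[S@@:4](C)[CH2:8][C:2](C)=[CH2:5]`

Let us begin at the whiteboard with what is drawn on the left. N3 carries a methoxyacetyl group and stands in a double bond to S4. S4 bears two carbon groups besides: a methyl group and the methylene carbon C8. From C8 the chain runs on to C2, which holds a methyl group of its own and, through a double bond, the terminal methylene carbon C5. So the three-carbon unit C8, C2, C5 hangs on sulfur by one end, and C5 is its free end. We write the whole step down: `COCC(=O)[N:3]=[S@@:4](C)[CH2:8][C:2](C)=[CH2:5]>>COCC(=O)[N:3]([CH2:5][C:2](C)=[CH2:8])[S:4]C`.

The step drawn here, read from left to right, is a [2,3] rearrangement of an allyl sulfilimine to an N-allyl sulfenamide.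

Now we read the right side against the left. N3 still has its methoxyacetyl group, holds S4 through a single bond, and carries C5 as a new neighbour. S4 keeps its methyl group. C5-N3 forms and C8-S4 breaks. C2-C8 rises to a double bond, and C5-C2 drops to a single bond. C8 is now the terminal methylene carbon. With the two sides compared, we can walk along the path and ask our questions as they come up.

For the energies, here the level is B3LYP-D3(BJ)/def2-SVP in the gas phase, energies are told in electronic energy and a barrier is measured from the minimum at the reactant end of the path, save where something else is named. For the bonds, by bond order is meant the Wiberg bond order in the IAO basis. We keep our eyes on the pair C5 and N3 and on the pair C8 and S4.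

25% of the way along the stretch of the path in which the bonds change, the electronic energy at B3LYP-D3(BJ)/def2-SVP in the gas phase lies 6.1 kcal/mol above the minimum at the reactant end of the path; C5-N3 measures 2.73 Å (bond order 0.05), C8-S4 measures 1.98 Å (0.73).

Where does the transition state lie? The transition state lies at 51% of the stretch of the path in which the bonds change.

How high is the climb to that saddle point? The calculation gives a barrier that comes to 9.1 kcal/mol above the minimum at the reactant end of the path, in electronic energy at B3LYP-D3(BJ)/def2-SVP in the gas phase. Right beside it we write a barrier that comes to 18.6 kcal/mol above the minimum at the reactant end of the path, in electronic energy at ωB97M-V/def2-TZVP//B3LYP-D3(BJ)/def2-SVP in the gas phase.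

How far have the forming and breaking bonds come at the saddle point? The two forming and breaking bonds have made 33% of their change in bond order at the transition state, on average: by that measure (under 40% early, over 60% late) it is early; where it lies on the way, in per cent of the stretch, is another measure.

And do C8-S4 and C5-N3 change together or one after the other? Along the path C8-S4 changes before C5-N3. Along the path the bonds change in one stage.

We go on down the board and look once more at C5-N3 and C8-S4.

98% of the way along the stretch of the path in which the bonds change, the electronic energy at B3LYP-D3(BJ)/def2-SVP in the gas phase lies 15.2 kcal/mol below the minimum at the reactant end of the path; C5-N3 measures 1.55 Å (bond order 0.89), C8-S4 measures 2.78 Å (0.05).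

At 98% of that stretch the path is not yet at its end: the energy there lies 20.2 kcal/mol above the minimum at the product end of the path. The calculation puts the whole step at a reaction energy that comes to -35.4 kcal/mol between the minima at the two ends of the path, in electronic energy at B3LYP-D3(BJ)/def2-SVP in the gas phase. A basis as small as def2-SVP describes oxidised sulfur poorly. With the geometries unchanged, a better level, ωB97M-V/def2-TZVP, gives this step a reaction energy of -25.9 kcal/mol.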